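`[H]/N=[C:6](/C)[NH:3]/[C:5](N)=[N:8]/C`

Student: When a paper quotes a barrier for this amidine-type shift, how much does the number depend on the level that was chosen?

Tutor: Let us begin with the bonds. One bond has to be made, C6-N8, and one has to be given up, N3-C6. Here is the step with its labels: `[H]/N=[C:6](/C)[NH:3]/[C:5](N)=[N:8]/C>>[H]/N=[C:6](/C)[N:8](C)/[C:5](N)=[N:3]/[H]`. In the reactant `[H]/N=[C:6](/C)[NH:3]/[C:5](N)=[N:8]/C`, C6 carries a methyl group and an imine nitrogen, and it is attached to N3, the nitrogen that bears a hydrogen. N3 is in turn attached to C5, which holds an amino group and is doubly bonded to N8, the nitrogen with the methyl group. So C6 leaves one nitrogen of C5 and arrives at the other one. In the product `[H]/N=[C:6](/C)[N:8](C)/[C:5](N)=[N:3]/[H]`, N8 is tied to C6, to C5 and to its methyl group. As drawn, N3-C5 rises to a double bond, and C5-N8 drops to a single bond. At the saddle point the reacting atoms C6, N3, C5 and N8 form a ring of four atoms.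

Now to your question, which splits into several. How high is the climb to that ring of four? What does each of the other levels give when it is applied to the same optimised structures? How large is each shift against the geometry's own level, and which way does it go?

A convention comes before any energy: the level is B3LYP-D3(BJ)/def2-SVP in the gas phase and the energies are given in electronic energy, unless something else is named; a barrier is counted from the minimum at the reactant end of the path. The saddle point and the minima on both sides were optimised there, and every other level is a single point on those structures.

For the barriers, with the saddle point and the minima on both sides kept as optimised at B3LYP-D3(BJ)/def2-SVP, the barrier in electronic energy above the minimum at the reactant end of the path in the gas phase comes to 44.5 kcal/mol at B3LYP-D3(BJ)/def2-SVP, 46.1 kcal/mol at M06-2X/def2-TZVP and 44.4 kcal/mol at ωB97M-V/def2-TZVP.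

The reaction energies deserve a paragraph of their own. The geometry's own level yields a reaction energy of 7.5 kcal/mol in electronic energy between the minima at the two ends of the path at B3LYP-D3(BJ)/def2-SVP in the gas phase. Next in the list stands a reaction energy of 6.3 kcal/mol in electronic energy between the minima at the two ends of the path at M06-2X/def2-TZVP//B3LYP-D3(BJ)/def2-SVP in the gas phase. The third entry is a reaction energy of 5.6 kcal/mol in electronic energy between the minima at the two ends of the path at ωB97M-V/def2-TZVP//B3LYP-D3(BJ)/def2-SVP in the gas phase.

Only now the shifts in the barrier, in the same order of levels. Set against B3LYP-D3(BJ)/def2-SVP, M06-2X/def2-TZVP//B3LYP-D3(BJ)/def2-SVP raises the barrier, counted from the minimum at the reactant end of the path, by 1.6 kcal/mol, both in electronic energy in the gas phase. Set against B3LYP-D3(BJ)/def2-SVP, ωB97M-V/def2-TZVP//B3LYP-D3(BJ)/def2-SVP moves the barrier, counted from the minimum at the reactant end of the path, by 0.1 kcal/mol, which counts as about the same, both in electronic energy in the gas phase.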